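Notes for later, starting from the groups on the drawing `C/[N+:6]([CH2-:7])=[CH:8]/C#N.C/[CH:4]=[CH:5]/C#N>>C[N:6]1[CH2:7][C@H:5](C#N)[C@@H:4](C)[C@H:8]1C#N`: a cyano group sits on C8 and another on C5, a methyl group sits on C4 and another on N6, and C7 carries two hydrogens. As drawn, from left to right, this step is a 1,3-dipolar cycloaddition of an azomethine ylide to an alkene.

The ylide is `C/[N+:6]([CH2-:7])=[CH:8]/C#N`. Its three-atom unit runs C7, N6, C8. N6 carries the formal plus charge, its methyl group and a double bond to C8. C7 is the methylene end with the formal minus charge, attached to N6 by a single bond as drawn. C8 has one hydrogen beside its cyano group. The molecule is neutral overall, with both formal charges inside that unit.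

The alkene is `C/[CH:4]=[CH:5]/C#N`. Its double bond joins C4 and C5. C4 holds a hydrogen and the methyl group, and C5 holds a hydrogen and the cyano group.

Now the labels say which ends meet. C8, the ylide end with the cyano group, meets C4, the alkene carbon with the methyl group. C7, the methylene end, meets C5, the alkene carbon with the cyano group. Two bonds form: C8-C4 and C7-C5. C4-C5 drops to a single bond, and so does N6-C8. The transition state of this step has the endo shape.

The product `C[N:6]1[CH2:7][C@H:5](C#N)[C@@H:4](C)[C@H:8]1C#N` holds a new five-membered ring with one nitrogen in it, and no formal charges remain. N6 is now a neutral ring nitrogen that keeps its methyl group, C7 is a ring methylene, and the drawing marks three stereocentres: C4, C5 and C8. Both cyano-bearing ring carbons are bonded to C4.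

The geometries come from B3LYP-D3(BJ)/def2-SVP; the barriers, electronic energies in the gas phase, count from the complex of the two partners. From the separated molecules this step's barrier at M06-2X/def2-TZVP reads -1.6 kcal/mol: the minus sign means that the saddle point lies below them; they first bind to a complex 9.7 kcal/mol below them, and from that complex the barriers here are counted. Between M06-2X/def2-TZVP and ωB97M-V/def2-TZVP this step's barrier moves by +0.1 kcal/mol: from 8.1 kcal/mol to 8.2 kcal/mol. The 308 steps of its class computed alike show -0.3 kcal/mol in the median for that change, eight of ten between -0.6 kcal/mol and +0.2 kcal/mol: this step lies inside that span. Between M06-2X/def2-TZVP and ωB97M-V/def2-TZVP the class's median move is small, -0.3 kcal/mol: on a next step of this class computed alike it is the allowance that counts: 0.5 kcal/mol around the barrier at M06-2X/def2-TZVP with the median added, as in eight of ten or more of these steps. For this step too the sum came within the allowance: 7.8 kcal/mol, 0.4 kcal/mol from its barrier at ωB97M-V/def2-TZVP; with nothing added the two barriers lie 0.1 kcal/mol apart; this step is one of the 308 steps counted.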